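Let us put both molecules on the board and read them as drawn. The alkene is `Fc1cccc([CH:2]=[CH2:8])c1`: C2 carries the fluorinated phenyl ring, with the fluorine meta to the vinyl group, and C8 is the unsubstituted methylene end. The peracid is `C[C:1](=[O:9])[O:10][OH:4]`: C1 bears a methyl group, the carbonyl oxygen O9 and the oxygen O10. O10 is bonded to O4, and O4 holds H4.

On the product side we have `Fc1cccc([C@@H:2]2[CH2:8][O:4]2)c1` and `C[C:1]([OH:9])=[O:10]`. O4 now bridges C2 and C8 in a three-membered ring, so C2-O4 forms and C8-O4 forms. The peroxide bond O4-O10 breaks. H4 changes oxygens: O4-H4 breaks and H4-O9 forms. In the acid that leaves, O9 has become the hydroxyl oxygen and O10 the carbonyl oxygen, and C8-C2 drops to a single bond. All of this is written as one step, with one saddle point between the two sides.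

Here we need a convention for the energies: barriers are counted from the separated molecules; unless something else is named they are given in electronic energy, in the gas phase, at B3LYP-D3(BJ)/def2-SVP. That is also the level at which the saddle point and the minima on both sides were optimised; every other level we look at is a single point on those structures.

What is open, then? How high is the barrier at the geometry's own level, and what does each of the other levels do to it?

We take the shifts to begin with, going through the levels name by name. We start with the same functional, stripped of its dispersion term, in the same basis set: set against B3LYP-D3(BJ)/def2-SVP, B3LYP/def2-SVP//B3LYP-D3(BJ)/def2-SVP raises the barrier, counted from the separated molecules, by 4.2 kcal/mol, both in electronic energy in the gas phase. Next, with the other small basis set, set against B3LYP-D3(BJ)/def2-SVP, B3LYP/6-31G(d)//B3LYP-D3(BJ)/def2-SVP raises the barrier, counted from the separated molecules, by 2.0 kcal/mol, both in electronic energy in the gas phase (this shift includes the effect of dropping the dispersion correction). Turning to the next functional on our list, set against B3LYP-D3(BJ)/def2-SVP, PBE0-D3(BJ)/def2-SVP//B3LYP-D3(BJ)/def2-SVP raises the barrier, counted from the separated molecules, by 3.9 kcal/mol, both in electronic energy in the gas phase. Then, set against B3LYP-D3(BJ)/def2-SVP, M06-2X/6-311+G(d,p)//B3LYP-D3(BJ)/def2-SVP raises the barrier, counted from the separated molecules, by 13.6 kcal/mol, both in electronic energy in the gas phase. And for the remaining level, set against B3LYP-D3(BJ)/def2-SVP, ωB97X-D/def2-TZVP//B3LYP-D3(BJ)/def2-SVP raises the barrier, counted from the separated molecules, by 11.5 kcal/mol, both in electronic energy in the gas phase.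

Now the barriers themselves, in the same order. At the geometry's own level the calculation finds a barrier in electronic energy above the separated molecules at B3LYP-D3(BJ)/def2-SVP in the gas phase that comes to 12.9 kcal/mol. For the second entry we write a barrier in electronic energy above the separated molecules at B3LYP/def2-SVP//B3LYP-D3(BJ)/def2-SVP in the gas phase that comes to 17.1 kcal/mol. Below it goes a barrier in electronic energy above the separated molecules at B3LYP/6-31G(d)//B3LYP-D3(BJ)/def2-SVP in the gas phase that comes to 14.9 kcal/mol. The fourth line is a barrier in electronic energy above the separated molecules at PBE0-D3(BJ)/def2-SVP//B3LYP-D3(BJ)/def2-SVP in the gas phase that comes to 16.7 kcal/mol. After that comes a barrier in electronic energy above the separated molecules at M06-2X/6-311+G(d,p)//B3LYP-D3(BJ)/def2-SVP in the gas phase that comes to 26.5 kcal/mol. The column closes with a barrier in electronic energy above the separated molecules at ωB97X-D/def2-TZVP//B3LYP-D3(BJ)/def2-SVP in the gas phase that comes to 24.4 kcal/mol.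

The reaction energies get a corner of the board to themselves. For the geometry's own level we have a reaction energy in electronic energy between the separate, relaxed molecules of the two sides at B3LYP-D3(BJ)/def2-SVP in the gas phase that comes to -46.1 kcal/mol. The next entry is a reaction energy in electronic energy between the separate, relaxed molecules of the two sides at B3LYP/def2-SVP//B3LYP-D3(BJ)/def2-SVP in the gas phase that comes to -46.2 kcal/mol. Under it stands a reaction energy in electronic energy between the separate, relaxed molecules of the two sides at B3LYP/6-31G(d)//B3LYP-D3(BJ)/def2-SVP in the gas phase that comes to -44.7 kcal/mol. Then we note a reaction energy in electronic energy between the separate, relaxed molecules of the two sides at PBE0-D3(BJ)/def2-SVP//B3LYP-D3(BJ)/def2-SVP in the gas phase that comes to -51.6 kcal/mol. Beside that we put a reaction energy in electronic energy between the separate, relaxed molecules of the two sides at M06-2X/6-311+G(d,p)//B3LYP-D3(BJ)/def2-SVP in the gas phase that comes to -53.9 kcal/mol. The remaining entry is a reaction energy in electronic energy between the separate, relaxed molecules of the two sides at ωB97X-D/def2-TZVP//B3LYP-D3(BJ)/def2-SVP in the gas phase that comes to -49.6 kcal/mol.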